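The question: what is "the barrier" of the step that joins `CO[C:4](C)=[C:6]=O` and `[O:3]=[CH:8]CF`, and which numbers can carry that name?

Two bonds form, C4-C8 and C6-O3, and C4-C6 drops to a single bond, as does C8-O3. The product is `CO[C@@]1(C)C(=O)O[C@@H]1CF`, whose ring has four atoms. How high is the saddle point between these structures? How does its height read in each kind of energy, at each level of theory and in each medium?

One convention comes first: unless something else is named, an energy here is an electronic energy at ωB97M-V/def2-TZVP on geometries from B3LYP-D3(BJ)/def2-SVP in the gas phase, and a barrier is counted from the separated molecules. On that footing, the step has a 14.8 kcal/mol barrier in electronic energy above the separated molecules at ωB97M-V/def2-TZVP//B3LYP-D3(BJ)/def2-SVP in the gas phase.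

Going on through the kinds of energy, the step carries a 16.9 kcal/mol barrier in electronic energy with zero-point energy above the separated molecules at ωB97M-V/def2-TZVP//B3LYP-D3(BJ)/def2-SVP in the gas phase, then a 15.9 kcal/mol barrier in enthalpy above the separated molecules at ωB97M-V/def2-TZVP//B3LYP-D3(BJ)/def2-SVP in the gas phase. The free-energy figures begin with a 30.5 kcal/mol barrier in free energy (harmonic, 1 atm) above the separated molecules at ωB97M-V/def2-TZVP//B3LYP-D3(BJ)/def2-SVP in the gas phase. The treatment of low modes after Grimme gives each vibration an entropy between that of a harmonic oscillator and that of a free rotor, the closer to the rotor the softer the vibration, and it leaves zero-point energy and enthalpy harmonic. That treatment brings a 30.7 kcal/mol barrier in free energy (low modes after Grimme, 1 atm) above the separated molecules at ωB97M-V/def2-TZVP//B3LYP-D3(BJ)/def2-SVP in the gas phase. The standard state comes last among the kinds: the calculation arrives at a 28.6 kcal/mol barrier in free energy (harmonic, 1 M) above the separated molecules at ωB97M-V/def2-TZVP//B3LYP-D3(BJ)/def2-SVP in the gas phase, and with the low modes treated as just described at a 28.8 kcal/mol barrier in free energy (low modes after Grimme, 1 M) above the separated molecules at ωB97M-V/def2-TZVP//B3LYP-D3(BJ)/def2-SVP in the gas phase.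

Now the level of theory changes and the geometries stay. On the geometries optimised at B3LYP-D3(BJ)/def2-SVP, the saddle point's and those of the minima on both sides, the barrier in electronic energy above the separated molecules in the gas phase comes to 9.7 kcal/mol at B3LYP-D3(BJ)/def2-SVP, 15.4 kcal/mol at B3LYP/6-31G(d), 13.7 kcal/mol at B3LYP-D3(BJ)/def2-TZVP, 14.0 kcal/mol at ωB97X-D/def2-SVP and 14.8 kcal/mol at ωB97M-V/def2-TZVP. Against the geometry's own level, in electronic energy in the gas phase, the change from B3LYP-D3(BJ)/def2-SVP to B3LYP/6-31G(d)//B3LYP-D3(BJ)/def2-SVP raises the barrier, counted from the separated molecules, by 5.7 kcal/mol. In the same comparison, in electronic energy in the gas phase, the change from B3LYP-D3(BJ)/def2-SVP to B3LYP-D3(BJ)/def2-TZVP//B3LYP-D3(BJ)/def2-SVP raises the barrier, counted from the separated molecules, by 4.1 kcal/mol, and in electronic energy in the gas phase, the change from B3LYP-D3(BJ)/def2-SVP to ωB97X-D/def2-SVP//B3LYP-D3(BJ)/def2-SVP raises the barrier, counted from the separated molecules, by 4.3 kcal/mol.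

The continuum media come last. Going from the gas phase to a conductor-like polarizable continuum model of acetonitrile at B3LYP-D3(BJ)/def2-SVP, in electronic energy, raises the barrier, counted from the separated molecules, by 1.5 kcal/mol, and going from the gas phase to the SMD (solvation model based on density) continuum model of acetonitrile at B3LYP-D3(BJ)/def2-SVP, in electronic energy, raises the barrier, counted from the separated molecules, by 1.5 kcal/mol. Going from the gas phase to a conductor-like polarizable continuum model of toluene at B3LYP-D3(BJ)/def2-SVP, in electronic energy, moves the barrier, counted from the separated molecules, by 0.9 kcal/mol, which counts as about the same, and going from the gas phase to the SMD (solvation model based on density) continuum model of toluene at B3LYP-D3(BJ)/def2-SVP, in electronic energy, raises the barrier, counted from the separated molecules, by 1.2 kcal/mol.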